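Reading the groups off the drawn step, `CC/[C:9]([CH3:4])=[CH:2]/[C:3](C)=[O:5]>>CC[C:9](=[CH2:4])/[CH:2]=[C:3](/C)[OH:5]`, C9 carries an ethyl group and the methyl carbon C4, C2 beside it bears one hydrogen, and C3 carries another methyl group and the carbonyl oxygen O5. The step drawn here, read from left to right, is a [1,5] sigmatropic shift of hydrogen from a methyl group, cis to the carbonyl group, to the oxygen of an enone or enal, giving a dienol. The reactant is an enone: the double bond C9-C2 is joined through C2-C3 to the carbonyl bond C3-O5, and the hydrogen H4 that moves sits on C4 at the start. H4 passes from carbon to oxygen: H4-C4 breaks and H4-O5 forms. Along the chain, C4-C9 rises to a double bond, C9-C2 drops to a single bond, C2-C3 rises to a double bond, and C3-O5 drops to a single bond. In the dienol, C4 is a methylene end, and O5 bears the former H4 as a hydroxyl group. The geometries come from B3LYP-D3(BJ)/def2-SVP; the barriers, electronic energies in the gas phase, count from the reactant at its lowest located minimum. At M06-2X/def2-TZVP this step's barrier is 30.3 kcal/mol, at ωB97M-V/def2-TZVP 30.5 kcal/mol: a move by +0.2 kcal/mol. The median move among 225 steps of its class computed alike is +0.5 kcal/mol; the middle eight tenths reach from +0.2 kcal/mol to +0.8 kcal/mol: this step lies at the lower edge of that span. The barrier at ωB97M-V/def2-TZVP of a next step computed alike is estimated by its barrier at M06-2X/def2-TZVP with the class's median added, give or take 0.3 kcal/mol: in eight of ten cases or more a counted step stayed within the allowance. With nothing added this step's barriers at M06-2X/def2-TZVP and at ωB97M-V/def2-TZVP lie 0.2 kcal/mol apart; adding the median gives 30.8 kcal/mol and leaves 0.3 kcal/mol: within the allowance; on this step the median added makes the miss larger, not smaller. This step is itself among the 225 steps counted.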